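`C[S@:7](=O)[O:5][CH2:9][C:3]#[C:6]C1OCCO1`

Sulfur S7 carries a methyl group and an oxo oxygen, and the alkyne carbon C6 carries a dioxolane ring, in the step `C[S@:7](=O)[O:5][CH2:9][C:3]#[C:6]C1OCCO1>>C[S@:7](=O)(=[O:5])[C:6](C1OCCO1)=[C:3]=[CH2:9]`. As drawn, from left to right, this step is a [2,3] rearrangement of a propargyl sulfinate to an allenyl sulfone. On the left, O5 joins S7 to the methylene carbon C9, and C9 stands on C3, the other alkyne carbon. The dioxolane ring has five atoms, two of them oxygens, and the ring carbon between those two oxygens is the one bonded to C6. Going to the right, C6-S7 forms as a new bond and C9-O5 breaks. C3-C9 rises to a double bond, and O5-S7 rises to a double bond. C6-C3, drawn triple on the left, is drawn double on the right. In the product, C6 bears the sulfone sulfur and the dioxolane ring and is one end of an allene, with C3 at its centre and C9 as its methylene end. In the calculation, the reacting atoms form a ring of five atoms at the saddle point. The geometries are those optimised in the gas phase, and a solvent model enters by single-point energies on them; the zero of every barrier is the reactant at its lowest located minimum; all barriers rest on electronic energies from B3LYP-D3(BJ)/def2-SVP. From the gas phase to a conductor-like polarizable continuum model of toluene this step's barrier goes from 28.2 kcal/mol to 26.8 kcal/mol: a change of -1.4 kcal/mol. Across the 79 steps counted in this class, this change of medium moves the barrier by -1.0 kcal/mol in the median; -1.6 kcal/mol to -0.7 kcal/mol covers eight of ten steps; this step, itself counted, lies within that span. For a further step that belongs to this class, the class's rule gives that step's barrier in the conductor-like model of toluene as the one in the gas phase less 1.0 kcal/mol, plus or minus 0.6 kcal/mol, the span's greatest distance from the median; that margin is on the change of medium alone; at 0.6 kcal/mol the margin is over half of the median's 1.0 kcal/mol: the rule says which way the barrier shifts rather than how far. Carried out on this step, the rule gives 28.2 kcal/mol less 1.0 kcal/mol, that is 27.2 kcal/mol; computed in the conductor-like model of toluene, the barrier is 26.8 kcal/mol; the two lie 0.4 kcal/mol apart, inside the margin; without the 1.0 kcal/mol of the rule the gap is 1.4 kcal/mol. A basis as small as def2-SVP describes oxidised sulfur poorly. With the geometries unchanged, a better level, ωB97M-V/def2-TZVP, gives this step a gas-phase barrier of 20.9 kcal/mol.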